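`O=[S:1]1(=O)[CH2:5][CH:10]=[CH:4][C:6](c2ccc(Cl)cc2)=[CH:8][CH2:7]1>>O=[S:1]=O.Clc1ccc(/[C:6](=[CH:4]/[CH:10]=[CH2:5])[CH:8]=[CH2:7])cc1`

`O=[S:1]1(=O)[CH2:5][CH:10]=[CH:4][C:6](C2CC2)=[CH:8][CH2:7]1>>O=[S:1]=O.C1CC1/[C:6](=[CH:4]/[CH:10]=[CH2:5])[CH:8]=[CH2:7]`

Taken from left to right as drawn, each of the two reactions is a cheletropic loss of sulfur dioxide from a 2,7-dihydrothiepine 1,1-dioxide to a hexa-1,3,5-triene whose middle double bond is cis along the chain.

In the 4-chlorophenyl member and the cyclopropyl member alike, the left-hand side is a single molecule: a seven-membered ring of one sulfur and six carbons, with two oxygens on the sulfur. Reading round that ring gives S1, C5, C10, C4, C6, C8, C7, with C7 bonded back to S1, and the drawing has double bonds at C10-C4 and C6-C8. The right-hand side of each reaction is two separate molecules: sulfur dioxide, made of S1 and its two oxygens, and an open chain of the six carbons, with C5 at one end and C7 at the other. Two bonds break, C5-S1 and C7-S1. C5-C10, C4-C6 and C8-C7 each rise to a double bond, while C10-C4 and C6-C8 each drop to a single bond. The one group that is changed stands on C6: a 4-chlorophenyl group in the 4-chlorophenyl member, a cyclopropyl group in the cyclopropyl member. C6 is the shared atom of C4-C6 and C6-C8, so on each side the group sits on an atom whose bonds change. Counting from C6 to the two carbons bonded to S1 on the left-hand side, C8 stands between C6 and C7, and C4 and C10 stand between C6 and C5.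

Which member has the lower, that is the more negative, reaction energy is said only for differences above 1.0 kcal/mol; both reaction energies are defined alike: the difference between the separate, relaxed molecules of the two sides, with the left-hand side subtracted; the same structures, optimised at B3LYP-D3(BJ)/def2-SVP, are used for both kinds of energy, and the harmonic frequencies come from that level; the level B3LYP-D3(BJ)/def2-SVP and the gas phase are common to the four reaction energies; the conditions behind a free energy are an ideal gas at 1 atm for each molecule, and 298.15 K; both reactions split one molecule into two; the entropy gained with the new free motion enters only the free energy, with a minus sign. In electronic energy the reaction energy of the 4-chlorophenyl member is 13.7 kcal/mol and that of the cyclopropyl member 12.5 kcal/mol: the cyclopropyl member is lower in reaction energy by 1.2 kcal/mol. In free energy, -4.2 kcal/mol is computed as the reaction energy of the 4-chlorophenyl member, -5.1 kcal/mol as that of the cyclopropyl member; neither is named as the lower, since 0.9 kcal/mol is too close to call. The cyclopropyl member's reaction energy less the 4-chlorophenyl member's equals the energy of an exchange on paper, in which the cyclopropyl member's reaction runs forwards and the 4-chlorophenyl member's backwards. On going from electronic energy to free energy the reaction energy of the 4-chlorophenyl member shifts by -17.9 kcal/mol, the one of the cyclopropyl member by -17.6 kcal/mol: the difference goes from -1.2 kcal/mol to -0.9 kcal/mol, a change of 0.3 kcal/mol. From 92 reactions of this class 128 pairs were formed and counted: 0.3 kcal/mol is the median size of a difference's change, 17.9 kcal/mol that of a reaction energy's shift; in eight pairs out of ten the change is 0.7 kcal/mol or less; a lower member can be named in electronic energy in 82 pairs: in free energy the same member is lower in 75, the other in none, and the call is too close in 7; the pairs counted for the class include this pair. For a pair of the class that was not counted, the difference in electronic energy serves as the estimate in free energy, to within 0.7 kcal/mol eight times out of ten; in 75 of the 82 ranked pairs the lower member stays the same; one reaction energy alone shifts by 17.9 kcal/mol in the median, at least double the 0.3 kcal/mol of a difference; the counts compare one setting with the other and give no verdict on the harmonic treatment. In this pair the difference changes by 0.3 kcal/mol, within the rule's 0.7 kcal/mol; the cyclopropyl member lies lower in electronic energy, while in free energy no lower member can be named.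

How often such an estimate holds was counted on some computed cases of the class; for further cases it may hold less often.

With the geometries unchanged, a better level, ωB97M-V/def2-TZVP, gives electronic reaction energies of +21.5 kcal/mol for the 4-chlorophenyl member and +20.8 kcal/mol for the cyclopropyl member. In free energy that makes +3.6 kcal/mol for the 4-chlorophenyl member and +3.2 kcal/mol for the cyclopropyl member, which is uphill, not downhill.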